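`C[C:3]([CH3:2])=[C:10](C)[CH-:8][N+:9]#[C:1]C#N>>C[C:3](=[CH2:2])/[C:10](C)=[CH:8]\[N:9]=[CH:1]\C#N`

`CC(C)[C:1]#[N+:9][CH-:8][C:10](C)=[C:3](C)[CH3:2]>>CC(C)/[CH:1]=[N:9]/[CH:8]=[C:10](/C)[C:3](C)=[CH2:2]`

One class holds both reactions shown: taken from left to right as drawn, either one is a [1,6] shift of hydrogen from a methyl group, cis to the dipole on the far carbon of the vinyl group, to the nitrile carbon of a C-vinyl nitrile ylide, giving a 2-azatriene.

The cyano member and the isopropyl member share one chain of reacting atoms: C2, C3, C10, C8, N9, C1, with the hydrogen H2 on C2 at one end. On the left-hand side of each stands the nitrile ylide: C2 is a methyl carbon on C3, C3 and C10 are joined by a double bond, C8 carries the formal negative charge, N9 carries the formal positive charge, and a triple bond joins N9 to C1. On the right-hand side of each stands the azatriene, with no formal charges. The right-hand side has the new bond H2-C1, and H2-C2 is lost. C2-C3 rises to a double bond, which makes C2 a methylene end. C3-C10 drops to a single bond. C10-C8 rises to a double bond. The carbon-nitrogen triple bond is a double bond on the right. The one group that is changed is the substituent on C1: a cyano group in the cyano member, an isopropyl group in the isopropyl member. On both sides it sits directly on C1, an atom whose bonds change, at the opposite end of the chain from C2.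

The same structures, those optimised at B3LYP-D3(BJ)/def2-SVP, are used at both levels; either member's reaction energy is a difference between the reactant and the product, each at its lowest located minimum: right-hand side less left-hand side; lower means more negative or less positive, and a lower member is named only where the two differ by more than 1.0 kcal/mol; what is compared throughout is the electronic reaction energy in the gas phase.

Taken at B3LYP-D3(BJ)/def2-SVP, the reaction energy is -20.3 kcal/mol in the cyano member's case and -23.3 kcal/mol in the isopropyl member's: a difference of 3.0 kcal/mol, and the isopropyl member lies lower.

At ωB97M-V/def2-TZVP, -24.3 kcal/mol is computed as the reaction energy of the cyano member, -27.6 kcal/mol as that of the isopropyl member; the difference comes to 3.3 kcal/mol, and the lower value belongs to the isopropyl member.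

Subtracting the cyano member's reaction energy from the isopropyl member's gives the energy of a formal exchange: the isopropyl member's reaction forwards, the cyano member's backwards.

From B3LYP-D3(BJ)/def2-SVP to ωB97M-V/def2-TZVP, -4.0 kcal/mol is the shift of the cyano member's reaction energy and -4.3 kcal/mol that of the isopropyl member's; the difference was -3.0 kcal/mol and becomes -3.3 kcal/mol: a change of 0.3 kcal/mol.

The count for this class covers 123 pairs built from 113 reactions: a reaction energy shifts by 3.7 kcal/mol in the median, a difference by 0.7 kcal/mol (sizes only); eight in ten differences change by 1.2 kcal/mol at most; a lower member is named at B3LYP-D3(BJ)/def2-SVP in 88 pairs; at ωB97M-V/def2-TZVP that member stays lower in 69, gives way in none, and the call is too close in 19; this pair is one of the pairs counted for the class.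

Given a further pair from this class, carry the difference at B3LYP-D3(BJ)/def2-SVP over unchanged; eight times out of ten the difference at ωB97M-V/def2-TZVP lies within 1.2 kcal/mol of that; the ranking is kept in 69 of 88 ranked pairs; a difference changes by 0.7 kcal/mol in the median, a reaction energy on its own shifts by 3.7 kcal/mol: at least twice as much; the accuracy of either level is not what these counts test.

Held against that rule, this pair's difference changes by 0.3 kcal/mol, within the rule's 1.2 kcal/mol; and the isopropyl member keeps the lower reaction energy from B3LYP-D3(BJ)/def2-SVP to ωB97M-V/def2-TZVP.

How often such an estimate holds was counted on some computed cases of the class; for further cases it may hold less often.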